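`CC(C)(C(=O)C(F)(F)F)[C:2]#[CH:3].C[S:5][OH:6]`

The alkyne in this case ends in C3, which carries one hydrogen, and its inner carbon C2 is joined to a carbon bearing two methyl groups and a ketone carbonyl with a trifluoromethyl group; its partner is the sulfenic acid in which S5 carries a methyl group and O6, and O6 carries H6: `CC(C)(C(=O)C(F)(F)F)[C:2]#[CH:3].C[S:5][OH:6]>>CC(C)(C(=O)C(F)(F)F)[C:2](=[CH2:3])[S@:5](C)=[O:6]`.

As drawn, from left to right, this step is a syn addition of a sulfenic acid to an alkyne over five centres, giving the vinyl sulfoxide.

The right side holds a single molecule, in which both partners of the left side are joined. Two bonds are new there: C2-S5, which ties the sulfur to the inner alkyne carbon, and C3-H6, which gives the terminal carbon its second hydrogen. One bond is gone, O6-H6. H6 passes from O6 to C3. C3-C2, a triple bond on the left, is drawn as a double bond on the right, and C3 is now a methylene end. C2 bears three groups: that methylene end, S5, and the carbon with the two methyl groups and the ketone. S5 also has three partners: C2, its methyl group and O6. The sulfur-oxygen bond is drawn single in the acid and double in the product, where O6 carries no hydrogen. The drawing gives S5 one defined configuration.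

Both levels are run on one set of geometries, from B3LYP-D3(BJ)/def2-SVP; by reaction energy is meant the difference between the separate, relaxed molecules of the two sides; electronic energies in the gas phase are used throughout.

The reaction energy of this step is -30.8 kcal/mol at B3LYP-D3(BJ)/def2-SVP, -32.5 kcal/mol at B3LYP-D3(BJ)/def2-TZVP, a shift of -1.7 kcal/mol.

Over 289 counted steps of this class, the median shift is -5.9 kcal/mol, with eight of ten between -6.6 kcal/mol and -4.5 kcal/mol; this step, one of those counted, lies over that span.

On a further step of the class, the estimate of the reaction energy at B3LYP-D3(BJ)/def2-TZVP is the value at B3LYP-D3(BJ)/def2-SVP less 5.9 kcal/mol, usually to within 1.4 kcal/mol, as far as that span reaches from the median; it is the shift's spread that the margin measures: how near either level comes to the true value is another matter.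

This step by the rule: -30.8 kcal/mol less 5.9 kcal/mol comes to -36.7 kcal/mol, where B3LYP-D3(BJ)/def2-TZVP gives -32.5 kcal/mol; the difference, 4.2 kcal/mol, is outside the margin.

How often such an estimate holds was counted on some computed cases of the class; for further cases it may hold less often.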